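Student: People quote "the barrier" of a step as if it had one value, so what does that number mean for this one?

Tutor: Start with the groups around the reacting atoms in `CC[C:8](=O)[O:1]/[C:7](C)=[N:6]/c1ccc(C(F)(F)F)cc1>>CC[C:8](=O)[N:6](c1ccc(C(F)(F)F)cc1)[C:7](C)=[O:1]`. C8 carries the ethyl group and its own carbonyl oxygen, and it is bonded to O1. O1 is bonded to C7, and C7 bears a methyl group and a double bond to N6. N6 carries the aryl ring, which has the trifluoromethyl group at its para position. Across the arrow, N6-C8 forms and O1-C8 breaks, C7-O1 rises to a double bond and C7-N6 drops to a single bond.

As drawn, from left to right, this step is a Mumm rearrangement.

The forecaster pictured N6 attacking C8 within a tight ring of O1, C7, N6 and C8. It reasoned that this tight ring would cost energy on the way up. It also reasoned that the trifluoromethyl group would draw electron density from N6 and weaken it as a nucleophile. The forecaster argued that the gas phase would offer no solvent to ease a polar transition state. From these points the forecaster expected a barrier on the high side. For the far end of the path, the forecaster reasoned that the product would gain from a carbon-oxygen double bond stronger than the carbon-nitrogen one it replaced. It expected a further gain from the nitrogen lone pair spreading over two carbonyl groups. The electron-poor aryl ring should lessen that gain without reversing it.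

To put a number on the climb, we need a convention. The level is ωB97M-V/def2-TZVP//B3LYP-D3(BJ)/def2-SVP in the gas phase, the energies are given in electronic energy and a barrier is counted from the minimum at the reactant end of the path, unless something else is named. On that footing, the calculation gives a barrier of 18.3 kcal/mol above the minimum at the reactant end of the path, in electronic energy at ωB97M-V/def2-TZVP//B3LYP-D3(BJ)/def2-SVP in the gas phase. The blind forecast of 27.0 kcal/mol for the barrier in electronic energy above the minimum at the reactant end of the path at ωB97M-V/def2-TZVP//B3LYP-D3(BJ)/def2-SVP in the gas phase proved 8.7 kcal/mol too high.

That is one correct number among several. Keep the saddle point and change only the level: the barrier in electronic energy above the minimum at the reactant end of the path in the gas phase, always with the saddle point and the minima on both sides as optimised at B3LYP-D3(BJ)/def2-SVP, comes to 16.0 kcal/mol at B3LYP-D3(BJ)/def2-SVP, 20.6 kcal/mol at M06-2X/def2-TZVP, 15.9 kcal/mol at PBE0-D3(BJ)/def2-SVP, 18.0 kcal/mol at ωB97X-D/def2-TZVP and 18.3 kcal/mol at ωB97M-V/def2-TZVP. Setting each level beside the one used for the geometry, from B3LYP-D3(BJ)/def2-SVP to ωB97X-D/def2-TZVP//B3LYP-D3(BJ)/def2-SVP the barrier, counted from the minimum at the reactant end of the path, rises by 2.0 kcal/mol; both barriers are in electronic energy in the gas phase. In the same comparison, from B3LYP-D3(BJ)/def2-SVP to M06-2X/def2-TZVP//B3LYP-D3(BJ)/def2-SVP the barrier, counted from the minimum at the reactant end of the path, rises by 4.6 kcal/mol; both barriers are in electronic energy in the gas phase. The third partner completes the set: from B3LYP-D3(BJ)/def2-SVP to PBE0-D3(BJ)/def2-SVP//B3LYP-D3(BJ)/def2-SVP the barrier, counted from the minimum at the reactant end of the path, moves by 0.1 kcal/mol: the two values count as about the same; both barriers are in electronic energy in the gas phase.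

Solvent comes last. For acetonitrile, the barrier, counted from the minimum at the reactant end of the path, moves by 0.7 kcal/mol on the way from the gas phase into a conductor-like polarizable continuum model of acetonitrile, at B3LYP-D3(BJ)/def2-SVP, in electronic energy: the two values count as about the same. With its second model, the barrier, counted from the minimum at the reactant end of the path, moves by 0.8 kcal/mol on the way from the gas phase into the SMD (solvation model based on density) continuum model of acetonitrile, at B3LYP-D3(BJ)/def2-SVP, in electronic energy: the two values count as about the same. For toluene, the barrier, counted from the minimum at the reactant end of the path, moves by 0.4 kcal/mol on the way from the gas phase into a conductor-like polarizable continuum model of toluene, at B3LYP-D3(BJ)/def2-SVP, in electronic energy: the two values count as about the same. With its second model, the barrier, counted from the minimum at the reactant end of the path, moves by 0.7 kcal/mol on the way from the gas phase into the SMD (solvation model based on density) continuum model of toluene, at B3LYP-D3(BJ)/def2-SVP, in electronic energy: the two values count as about the same.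

Now to where the step leads. The path ends with a -12.6 kcal/mol reaction energy between the minima at the two ends of the path, in electronic energy at ωB97M-V/def2-TZVP//B3LYP-D3(BJ)/def2-SVP in the gas phase. The blind forecast of -12.0 kcal/mol for the reaction energy in electronic energy between the minima at the two ends of the path at ωB97M-V/def2-TZVP//B3LYP-D3(BJ)/def2-SVP in the gas phase proved 0.6 kcal/mol too high, which counts as a hit. The geometry's own level gives a -14.3 kcal/mol reaction energy between the minima at the two ends of the path, in electronic energy at B3LYP-D3(BJ)/def2-SVP in the gas phase.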